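At the reactant end of the path there are two molecules, each with every bond as drawn: `CC(=O)Oc1cccc([C:8]#[N+:5][S-:9])c1.Br[C:3]#[CH:4]>>CC(=O)Oc1cccc(-[c:8]2[n:5][s:9][cH:4][c:3]2Br)c1`. The step drawn here, read from left to right, is a 1,3-dipolar cycloaddition of a nitrile sulfide to an alkyne. The nitrile sulfide `CC(=O)Oc1cccc([C:8]#[N+:5][S-:9])c1` carries a benzene ring with two substituents in a meta relation. One substituent is an acetate ester group, joined to the ring through oxygen. The other is the chain of three atoms C8, N5 and S9. C8 is bonded to the benzene ring and joined to N5 by a triple bond; N5 carries a formal positive charge, and S9, bonded to N5, carries a formal negative charge. The alkyne `[CH:4]#[C:3]Br` has two carbons linked by a triple bond: C3 bears the bromine atom and C4 bears the hydrogen atom. Two bonds form in the drawing, C8-C3 and S9-C4. Each joins an atom of one molecule to an atom of the other, and each alkyne carbon receives one new partner. The product `CC(=O)Oc1cccc(-[c:8]2[n:5][s:9][cH:4][c:3]2Br)c1` holds a five-membered ring of one nitrogen, one sulfur and three carbons, drawn aromatic. The ester group stands outside this ring and is drawn alike on both sides. C8-N5 and C3-C4, triple bonds in the reactants, are ring bonds in the product. The bromine atom remains on C3, and C3 is the ring neighbour of C8, which holds the benzene ring. S9 ends up bonded to N5 and to C4, and C4 keeps its hydrogen atom.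

The level is B3LYP-D3(BJ)/def2-SVP in the gas phase and the energies are given in electronic energy, unless something else is named; a barrier is counted from the complex of the two partners. By bond order is meant the Wiberg bond order in the IAO basis. Attention goes to the pairs C8 with C3 and S9 with C4, and in the calculation at 2% of the stretch of the path in which the bonds change the electronic energy at B3LYP-D3(BJ)/def2-SVP in the gas phase is 11.6 kcal/mol above the complex of the two partners, with C8-C3 at 2.72 Å (bond order 0.05), S9-C4 at 2.84 Å (0.09). Where does the transition state lie? The transition state comes at 23% of the stretch of the path in which the bonds change. Judged by how far the bond changes have come, the transition state is early. How high is the barrier? The calculation gives a 15.8 kcal/mol barrier in electronic energy above the complex of the two partners at B3LYP-D3(BJ)/def2-SVP in the gas phase. Beside it stands a 17.5 kcal/mol barrier in electronic energy above the complex of the two partners at ωB97M-V/def2-TZVP//B3LYP-D3(BJ)/def2-SVP in the gas phase. The path runs in one stage. What do the distances C8-C3 and S9-C4 come to at the close of the stretch? At 98% of the stretch of the path in which the bonds change the electronic energy at B3LYP-D3(BJ)/def2-SVP in the gas phase is 61.0 kcal/mol below the complex of the two partners, with C8-C3 at 1.47 Å (bond order 1.16), S9-C4 at 1.89 Å (1.11). The point at 98% of that stretch is not the path's end: its energy stands 14.2 kcal/mol above the minimum at the product end of the path. In the calculation the step has a reaction energy of -75.2 kcal/mol in electronic energy between the minima at the two ends of the path at B3LYP-D3(BJ)/def2-SVP in the gas phase. With the geometries unchanged, a better level, ωB97M-V/def2-TZVP, gives this step a reaction energy of -84.1 kcal/mol.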